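`O=[N+]([O-])c1ccc([N:4]=[N+:2]=[N-:7])cc1.FC(F)(F)C[C:8]#[CH:9]`

Two bonds have to be made in this case, N4-C8 and N7-C9, and the drawn scheme marks no bond as broken outright: `O=[N+]([O-])c1ccc([N:4]=[N+:2]=[N-:7])cc1.FC(F)(F)C[C:8]#[CH:9]>>O=[N+]([O-])c1ccc(-[n:4]2[n:2][n:7][cH:9][c:8]2CC(F)(F)F)cc1`. As drawn, from left to right, this step is a 1,3-dipolar cycloaddition of an azide to an alkyne. One partner is `[N-:7]=[N+:2]=[N:4]c1ccc([N+](=O)[O-])cc1`. Its chain of three nitrogen atoms runs N4, N2, N7, with N4 bonded to the benzene ring, and a nitro group stands para to N4 on that ring. N2 carries a formal positive charge and N7 a formal negative one. The other partner is `[CH:9]#[C:8]CC(F)(F)F`. Its triple bond joins C8 and C9: C9 is the terminal carbon and carries the hydrogen, while C8 carries a methylene group, which in turn bears the trifluoromethyl group. The drawn product `O=[N+]([O-])c1ccc(-[n:4]2[n:2][n:7][cH:9][c:8]2CC(F)(F)F)cc1` holds a five-membered ring. Read round that ring, the atoms run N4, N2, N7, C9, C8, so N4 keeps the benzene ring, C8 keeps the methylene group and C9 keeps its hydrogen. The drawing thus fixes the pairing: the substituted carbon C8 goes to N4, the nitrogen with the ring, and the terminal carbon C9 goes to N7, the end of the chain. N2-N7 is drawn as a double bond in the one partner and C8-C9 as a triple bond in the other; in the drawn product both stand as ring bonds.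

What the structures leave open is how the path runs from the reactant end to the product end, and that is taken up here in that direction. For this path, the level is B3LYP-D3(BJ)/def2-SVP in the gas phase, the energies are given in electronic energy and a barrier is counted from the complex of the two partners, unless something else is named. Charges are IAO charges and bond orders are Wiberg bond orders in the IAO basis. The pairs of atoms to look at are N4 with C8 and N7 with C9: 2% into the stretch of the path in which the bonds change, the electronic energy at B3LYP-D3(BJ)/def2-SVP in the gas phase stands at 13.9 kcal/mol above the complex of the two partners; N4-C8 is 2.53 Å long (bond order 0.06), N7-C9 is 2.44 Å long (0.08).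

How high is the transition state on the way to N4-C8 and N7-C9? The calculation finds a barrier that comes to 21.1 kcal/mol above the complex of the two partners, in electronic energy at B3LYP-D3(BJ)/def2-SVP in the gas phase. Beside it stands a barrier that comes to 25.9 kcal/mol above the complex of the two partners, in electronic energy at ωB97M-V/def2-TZVP//B3LYP-D3(BJ)/def2-SVP in the gas phase. Where does the transition state lie in the stretch that carries N4-C8 and N7-C9? 30% of the stretch of the path in which the bonds change lies before the transition state. How far have N4-C8 and N7-C9 come in bond order at that point? The two forming bonds have made 23% of their change in bond order at the transition state, on average: by that measure (under 40% early, over 60% late) it is early; where it lies on the way, in per cent of the stretch, is another measure. For N4-C8 and N7-C9, along the path the bonds change in one stage.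

Then N4 with C8 and N7 with C9 are again the atoms to look at: 73% into the stretch of the path in which the bonds change, the electronic energy at B3LYP-D3(BJ)/def2-SVP in the gas phase stands at 15.0 kcal/mol below the complex of the two partners; N4-C8 is 1.84 Å long (bond order 0.81), N7-C9 is 1.49 Å long (1.09). The path goes on beyond the point at 73% of that stretch: the energy there is still 46.6 kcal/mol above the minimum at the product end of the path. The calculation gives a -61.6 kcal/mol reaction energy between the minima at the two ends of the path, in electronic energy at B3LYP-D3(BJ)/def2-SVP in the gas phase.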